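What sits on the reacting atoms? The reaction as drawn settles that: `c1coc([CH2:4][OH:9])n1.C[N:6]=[CH2:7]>>c1coc([CH:4]=[O:9])n1.C[NH:6][CH3:7]`. C4 carries the hydroxyl group and is bonded to the ring carbon between oxygen and nitrogen of the oxazole. H4 sits on C4 and H9 on O9. N6 bears a methyl group and is double-bonded to the methylene carbon C7.

The step drawn here, read from left to right, is an uncatalysed transfer of two hydrogens from an alcohol to an imine.

What must change? H4-C4 and O9-H9 break, while H4-C7 and H9-N6 form. C4-O9 rises to a double bond and C7-N6 drops to a single bond.

Which way should the energy balance lean? The forecaster reasoned that saturating the carbon-nitrogen double bond would release more energy than saturating a carbon-oxygen double bond. It expected conjugation of the new carbonyl with the ring to help the aldehyde as well. The forecaster concluded that the step would run downhill.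

And how hard should the climb be? The forecaster reasoned that both hydrogens would have to move at once through a cyclic arrangement. The forecaster expected weak charge stabilisation for the hydrogen going from C4 to C7. It also expected the imine nitrogen to take a proton better than a carbonyl oxygen, and that should ease the climb somewhat.

A number means nothing until its terms are fixed: here the level is ωB97M-V/def2-TZVP//B3LYP-D3(BJ)/def2-SVP in the gas phase, energies are told in electronic energy and a barrier is measured from the separated molecules, save where something else is named. The calculation gives a barrier that comes to 29.4 kcal/mol above the separated molecules, in electronic energy at ωB97M-V/def2-TZVP//B3LYP-D3(BJ)/def2-SVP in the gas phase. The blind forecast of 35.0 kcal/mol for the barrier in electronic energy above the separated molecules at ωB97M-V/def2-TZVP//B3LYP-D3(BJ)/def2-SVP in the gas phase turned out 5.6 kcal/mol too high.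

Does the figure depend on the method? On the geometries optimised at B3LYP-D3(BJ)/def2-SVP, the saddle point's and those of the minima on both sides, the barrier in electronic energy above the separated molecules in the gas phase comes to 18.3 kcal/mol at B3LYP-D3(BJ)/def2-SVP, 23.3 kcal/mol at B3LYP-D3(BJ)/def2-TZVP, 29.5 kcal/mol at M06-2X/def2-TZVP, 17.2 kcal/mol at PBE0-D3(BJ)/def2-SVP and 29.4 kcal/mol at ωB97M-V/def2-TZVP. How far does each of these move from the geometry's own level? With B3LYP-D3(BJ)/def2-SVP as the reference, B3LYP-D3(BJ)/def2-TZVP//B3LYP-D3(BJ)/def2-SVP gives a barrier, counted from the separated molecules, that is 5.0 kcal/mol higher, in electronic energy in the gas phase. Next, with B3LYP-D3(BJ)/def2-SVP as the reference, M06-2X/def2-TZVP//B3LYP-D3(BJ)/def2-SVP gives a barrier, counted from the separated molecules, that is 11.2 kcal/mol higher, in electronic energy in the gas phase. In the third comparison, with B3LYP-D3(BJ)/def2-SVP as the reference, PBE0-D3(BJ)/def2-SVP//B3LYP-D3(BJ)/def2-SVP gives a barrier, counted from the separated molecules, that is 1.1 kcal/mol lower, in electronic energy in the gas phase.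

What of a surrounding medium? At B3LYP-D3(BJ)/def2-SVP, in electronic energy, the SMD (solvation model based on density) continuum model of acetonitrile in place of the gas phase lowers the barrier, counted from the separated molecules, by 1.5 kcal/mol. At B3LYP-D3(BJ)/def2-SVP, in electronic energy, a conductor-like polarizable continuum model of toluene in place of the gas phase moves the barrier, counted from the separated molecules, by 0.4 kcal/mol: the two values count as about the same. Then, at B3LYP-D3(BJ)/def2-SVP, in electronic energy, the SMD (solvation model based on density) continuum model of toluene in place of the gas phase moves the barrier, counted from the separated molecules, by 0.6 kcal/mol: the two values count as about the same.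

One question remains: where does the step lead? The path closes with a reaction energy of -0.9 kcal/mol between the minima at the two ends of the path, in electronic energy at ωB97M-V/def2-TZVP//B3LYP-D3(BJ)/def2-SVP in the gas phase. It also carries a reaction energy of -2.9 kcal/mol between the minima at the two ends of the path, in electronic energy at B3LYP-D3(BJ)/def2-SVP in the gas phase. The two sides show a reaction energy of -4.2 kcal/mol between the separate, relaxed molecules of the two sides, in electronic energy at ωB97M-V/def2-TZVP//B3LYP-D3(BJ)/def2-SVP in the gas phase. The blind forecast of -8.0 kcal/mol for the reaction energy in electronic energy between the separate, relaxed molecules of the two sides at ωB97M-V/def2-TZVP//B3LYP-D3(BJ)/def2-SVP in the gas phase turned out 3.8 kcal/mol too low.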